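Begin at the reactant end of the path, before any bond has started to change, and look with me at what you have: two separate molecules, the diazo compound `C[CH:2]=[N+:4]=[N-:3]` and the alkene `COC[CH:6]=[CH2:9]`. The whole step as drawn is `C[CH:2]=[N+:4]=[N-:3].COC[CH:6]=[CH2:9]>>COC[C@H:6]1[N:3]=[N:4][C@H:2](C)[CH2:9]1`. As drawn, from left to right, this step is a 1,3-dipolar cycloaddition of a diazo compound to an alkene.

What do the reacting atoms carry at this end? Take the diazo compound. Its three reacting atoms make a chain: C2, then the central nitrogen N4 with a formal positive charge, then the terminal nitrogen N3 with a formal negative charge. C2 bears one hydrogen and a methyl group. Now turn to the alkene. Its double bond joins C6 to C9. C9 is a bare methylene end, with two hydrogens and no other group. C6 bears one hydrogen and a methoxymethyl group: a methylene carbon stands right next to C6, that carbon carries the ether oxygen, and the oxygen carries a methyl group.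

Which bonds have to form? Two of them. C2-C9 joins the carbon of the diazo compound to the methylene end of the alkene, and N3-C6 joins the terminal nitrogen to the alkene carbon with the side chain. What happens to the bonds already there? C2-N4 drops to a single bond, and C9-C6 drops to a single bond. The link between N4 and N3 is drawn double on both sides of the arrow. No bond is drawn as breaking, and every atom of both molecules stays in the product.

Where do you arrive at the other end? At `COC[C@@H:6]1[CH2:9][C@@H:2](C)[N:4]=[N:3]1`, which has a ring of five atoms: go round it and you meet C6, N3, N4, C2 and C9, then C6 again. N3 and N4 are the two ring nitrogens, joined by a double bond. C2 keeps its methyl group, C6 keeps its methoxymethyl group, and C9 is the ring methylene between them. The formal charges of the diazo compound are gone.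

Between the two ends lies the saddle point, and there the reacting atoms form a ring of five atoms. How far have C2-C9 and N3-C6 come at that point, and where does this step stand among its like?

Energies are electronic, at B3LYP-D3(BJ)/def2-SVP in the gas phase, counted from the complex of the two partners; how far a bond has come means the share made of its change in Wiberg bond order between the path's two ends. This step's barrier is 13.2 kcal/mol and its reaction energy -32.1 kcal/mol. The saddle point in numbers: C2-C9 2.23 Å (bond order 0.35) and N3-C6 2.33 Å (bond order 0.27). There the two forming bonds have come 31% of their way on the mean; in its class, 657 steps computed alike, the median is 34% and eight of ten lie between 27% and 39%: this step lies inside that span. Cut in two at their median reaction energy, -23.3 kcal/mol, these steps part so: the more downhill half has its saddle points at a median of 32%, the other half at 37%: in this class the bonds have come less far at the saddle points of the more downhill steps; this step is of the more downhill half. From class to class: of the 87 classes computed alike, the third whose median reaction energies are the most downhill (-107.9 kcal/mol to -31.5 kcal/mol) has its classes' saddle points at a median of 27%, the middle third 39%, the third at the uphill end (-9.5 kcal/mol to +39.7 kcal/mol) 51%; this step's class, at -23.3 kcal/mol, is of the middle third; for related steps textbooks know this direction, the more downhill the earlier the saddle point, as the Hammond postulate. A next step of this step's class has 7 points to allow for around the class's median: eight of ten or more of its steps keep within that; less far the more downhill that next step is. At the more reliable ωB97M-V/def2-TZVP the median reaction energy for this step's class would be about -31 kcal/mol in place of -23.3 kcal/mol.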